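How high is the barrier of `COc1ccc(/[CH:1]=[CH:5]\[CH2:6][O:3][C:9]#[N:8])cc1>>COc1ccc([C@@H:1]([CH:5]=[CH2:6])[N:8]=[C:9]=[O:3])cc1`, and how far does that number differ from one level of theory to another?

Start with the bonds that have to be made and broken: N8-C1 forms and O3-C6 breaks. Now read the drawing from left to right. C1 carries the methoxy-substituted benzene ring and is joined to C5 by a double bond. C5 is joined to C6, C6 to O3 and O3 to C9, and C9 is joined to N8 by a triple bond. So the nitrogen at one end of the chain has to bond to the carbon at the other end, while the oxygen leaves C6. The bonds in between change as well. C5-C1 drops to a single bond, C6-C5 rises to a double bond, C9-O3 rises to a double bond, and N8-C9 goes from triple to double.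

As drawn, from left to right, this step is a [3,3]-sigmatropic rearrangement of an allylic cyanate or thiocyanate to an isocyanate or isothiocyanate.

At the saddle point the reacting atoms form a ring of six atoms: C1, C5, C6, O3, C9 and N8. That saddle point and the minima on both sides were optimised at B3LYP-D3(BJ)/def2-SVP in the gas phase. Every other level here is a single point on those structures.

Two questions are open. How high does the saddle point stand above the reactant? And what happens to that height when the energy of those structures is taken at another level?

For the energies that come next, the level here is B3LYP-D3(BJ)/def2-SVP in the gas phase and the kind of energy electronic energy, save where another is named; a barrier is measured from the reactant at its lowest located minimum. Take the shifts ahead of the barriers themselves. Begin with B3LYP/def2-SVP, which has the basis set of the geometry's own level. In the calculation, from B3LYP-D3(BJ)/def2-SVP to B3LYP/def2-SVP//B3LYP-D3(BJ)/def2-SVP the barrier, counted from the reactant at its lowest located minimum, rises by 2.3 kcal/mol; both barriers are in electronic energy in the gas phase. Then comes M06-2X/def2-TZVP, which carries another functional and another basis set. Here the calculation finds that from B3LYP-D3(BJ)/def2-SVP to M06-2X/def2-TZVP//B3LYP-D3(BJ)/def2-SVP the barrier, counted from the reactant at its lowest located minimum, rises by 7.1 kcal/mol; both barriers are in electronic energy in the gas phase.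

Now the barriers themselves, beginning with the geometry's own level and then in that order. Computed level by level, one set of structures, the saddle point and the minima on both sides as optimised at B3LYP-D3(BJ)/def2-SVP, gives a barrier in electronic energy above the reactant at its lowest located minimum in the gas phase of 13.6 kcal/mol at B3LYP-D3(BJ)/def2-SVP, 15.9 kcal/mol at B3LYP/def2-SVP and 20.7 kcal/mol at M06-2X/def2-TZVP.

One question remains: what separates the two ends of the path? The calculation has a reaction energy between the reactant and the product, each at its lowest located minimum, in electronic energy at B3LYP-D3(BJ)/def2-SVP in the gas phase that comes to -27.1 kcal/mol. Next comes a reaction energy between the reactant and the product, each at its lowest located minimum, in electronic energy at B3LYP/def2-SVP//B3LYP-D3(BJ)/def2-SVP in the gas phase that comes to -26.6 kcal/mol. The third figure is a reaction energy between the reactant and the product, each at its lowest located minimum, in electronic energy at M06-2X/def2-TZVP//B3LYP-D3(BJ)/def2-SVP in the gas phase that comes to -23.0 kcal/mol.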